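`C[c:1]1[n:4][n:10][cH:7][n:6][n:3]1.[CH:11]#[CH:8]>>C[C@@:1]12[N:4]=[N:10][C@@H:7]([N:6]=[N:3]1)[CH:8]=[CH:11]2`

`C[c:1]1[n:4][n:10][cH:7][n:6][n:3]1.OC[C:8]#[CH:11]>>C[C@@:1]12[N:4]=[N:10][C@@H:7]([N:6]=[N:3]1)[C:8](CO)=[CH:11]2`

The two reactions shown share their class: either one, taken from left to right as drawn, is a Diels-Alder reaction of an azine with an alkyne.

The two reactions differ in the group on C8: a hydrogen in the hydrogen member, a hydroxymethyl group in the hydroxymethyl member. On the left-hand side of each stand two molecules. One is a six-membered ring of the nitrogens N3, N4, N6 and N10 and the carbons C1 and C7, with a methyl group on C1 and a hydrogen on C7. The other is an alkyne whose triple bond joins C8 and C11. On the right-hand side of each stands one bicyclic molecule, in which the bridgeheads C1 and C7 are linked by three two-atom bridges: N3 and N6, N4 and N10, C11 and C8. Two bonds are new there, C1-C11 and C7-C8, and no bond is gone. C11-C8 drops to a double bond. C1-N3, C1-N4, N6-C7 and N10-C7 drop to single bonds. N3-N6 and N4-N10 rise to double bonds. The hydroxymethyl group stands directly on C8 on both sides: on the left-hand side on an alkyne carbon, on the right-hand side on a ring carbon that is bonded to C7 through a new bond.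

Both reaction energies are defined alike: the difference between the separate, relaxed molecules of the two sides, with the left-hand side subtracted; reactants and products keep their gas-phase structures, and the solvent model is applied to these in a single-point calculation; the level B3LYP-D3(BJ)/def2-SVP and electronic energy are common to the four reaction energies; lower means further towards the negative; at 1.0 kcal/mol or less apart, two reaction energies are too close to call.

The reaction energies in the gas phase are -41.8 kcal/mol (the hydrogen member) and -42.7 kcal/mol (the hydroxymethyl member): a difference of 0.9 kcal/mol, too close to call.

Taken in a conductor-like polarizable continuum model of acetonitrile, the reaction energy is -37.9 kcal/mol in the hydrogen member's case and -39.2 kcal/mol in the hydroxymethyl member's, so that the hydroxymethyl member lies 1.3 kcal/mol lower.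

On paper, the hydroxymethyl member's reaction forwards and the hydrogen member's backwards add up to an exchange, whose energy is the hydroxymethyl member's reaction energy less the hydrogen member's.

On going from the gas phase to the conductor-like model of acetonitrile the reaction energy of the hydrogen member shifts by +3.9 kcal/mol, the one of the hydroxymethyl member by +3.5 kcal/mol; with its sign, the difference is -0.9 kcal/mol before and -1.3 kcal/mol after the change, 0.4 kcal/mol apart.

For this class the count runs over 100 pairs, which draw on 84 reactions: signs aside, the median is 3.2 kcal/mol for a reaction energy's shift and 0.4 kcal/mol for a difference's change, and 0.7 kcal/mol bounds the change in eight pairs out of ten; a lower member can be named in the gas phase in 82 pairs: in the conductor-like model of acetonitrile the same member is lower in 74, the other in none, and the call is too close in 8; the pairs counted for the class include this pair.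

For one more pair from the class, take the difference in the conductor-like model of acetonitrile to be its value in the gas phase: within 0.7 kcal/mol of that value eight times out of ten; the ranking is kept in 74 of 82 ranked pairs; one reaction energy alone shifts by 3.2 kcal/mol in the median, at least double the 0.4 kcal/mol of a difference; whether the continuum model is right in itself, these counts do not say.

Held against that rule, this pair's difference changes by 0.4 kcal/mol, within the rule's 0.7 kcal/mol; in the gas phase no lower member can be named, while in the conductor-like model of acetonitrile the hydroxymethyl member lies lower.

How often such an estimate holds was counted on some computed cases of the class; for further cases it may hold less often.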